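Two groups stand next to the reacting atoms of `C[N+:1](=[CH2:7])[N-:8]C(=O)C(F)(F)F.CN(C)[CH:3]=[CH2:9]>>CN(C)[C@H:3]1[CH2:7][N:1](C)[N:8](C(=O)C(F)(F)F)[CH2:9]1`: a trifluoroacetyl group on N8 and a dimethylamino group on C3. The step drawn here, read from left to right, is a 1,3-dipolar cycloaddition of an azomethine imine to an alkene. In the azomethine imine, C7 is a methylene end joined by a double bond to N1, which carries a methyl group and the formal positive charge. N1 is joined by a single bond to N8, which carries the formal negative charge and is bonded to the carbonyl carbon of the trifluoroacetyl group. The alkene has two reacting atoms joined by a double bond: C3, which bears one hydrogen and the nitrogen of the dimethylamino group, and C9, a second methylene end. The methylene end of the dipole pairs with the substituted alkene carbon, and the negatively charged nitrogen pairs with the alkene's methylene end. C7-C3 forms as a new carbon-carbon bond, and N8-C9 forms as a new nitrogen-carbon bond. C7-N1 drops to a single bond, and C3-C9 drops to a single bond. The product is a neutral five-membered ring of C3, C7, N1, N8 and C9, with two adjacent ring nitrogens. In it, N8 bears the trifluoroacetyl group, N1 the methyl group, and C3, a stereocentre as drawn, the dimethylamino group. On geometries from B3LYP-D3(BJ)/def2-SVP throughout: electronic energies in the gas phase, with barriers from the separated molecules. At M06-2X/def2-TZVP this step's barrier is 18.6 kcal/mol, at ωB97M-V/def2-TZVP 17.8 kcal/mol: a move by -0.8 kcal/mol. The class's own record, 97 steps computed alike: a median move of -0.2 kcal/mol, eight of ten from -0.7 kcal/mol to +0.1 kcal/mol: this step lies under the lower end of that span. In the median the class hardly moves, by -0.2 kcal/mol: what matters is the allowance; take the barrier at M06-2X/def2-TZVP of a next step computed alike and add the median of its class; the barrier at ωB97M-V/def2-TZVP should lie within 0.5 kcal/mol of that: it held in eight of ten or more of these steps. With nothing added this step's barriers at M06-2X/def2-TZVP and at ωB97M-V/def2-TZVP lie 0.8 kcal/mol apart; once the median is added the distance is 0.6 kcal/mol (the sum: 18.4 kcal/mol): outside the allowance. None of the 97 steps counted is this step.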